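Notes to self, on one swapped group. `[CH2:5]=[N+:2]([O-:9])c1ccccc1` has a phenyl group on N2 and `[CH2:5]=[N+:2]([O-:9])CC` has an ethyl group on N2; the partner in both is cyclopropene, `[CH:1]1=[CH:6]C1`. The two reactions differ in that one group and in nothing else. N2 gains no new bond, yet it is joined to C5 and to O9, and those are the two atoms of the nitrone that do gain one. So the varied group sits right next to both reacting ends. Two bonds form, C5-C6 and O9-C1, while C5-N2 and C6-C1 each drop to a single bond. The new ring has five atoms, N2, C5, C6, C1 and O9, and it is fused onto the three-membered carbon ring. Both reactions are taken on the exo path.

From the structures the forecaster reasoned that an ethyl group on N2 would push up the filled orbitals of the nitrone and strengthen their interaction with the empty orbital of cyclopropene. A phenyl group was expected to do the opposite. Its ring should conjugate with the nitrone and weaken that interaction. The forecaster thought that this conjugation would also stabilise the reactant. The forecaster concluded that the ethyl member would have the lower barrier. It also guessed how wide the gap would be.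

Barriers are counted from the separated molecules; unless something else is named they are given in electronic energy, in the gas phase, at ωB97M-V/def2-TZVP//B3LYP-D3(BJ)/def2-SVP. As to which member, the blind forecast that the ethyl member would have the lower barrier does not hold: the barrier in electronic energy above the separated molecules at ωB97M-V/def2-TZVP//B3LYP-D3(BJ)/def2-SVP in the gas phase for the ethyl member, 5.9 kcal/mol, is higher than that for the phenyl member, 2.5 kcal/mol. For the size of the gap, the blind forecast of 3.0 kcal/mol for the gap by which the ethyl member would lie below the other, both barriers taken in electronic energy above the separated molecules at ωB97M-V/def2-TZVP//B3LYP-D3(BJ)/def2-SVP in the gas phase, came out 6.4 kcal/mol too large. In the calculation, the barrier in electronic energy above the separated molecules at ωB97M-V/def2-TZVP//B3LYP-D3(BJ)/def2-SVP in the gas phase of the phenyl member lies 3.4 kcal/mol below that of the ethyl member. For comparison, the barrier in electronic energy above the separated molecules at B3LYP-D3(BJ)/def2-SVP in the gas phase for the ethyl member, 1.6 kcal/mol, is higher than that for the phenyl member, -2.1 kcal/mol.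

Now each transition state, bond by bond. By bond order is meant the Wiberg bond order in the IAO basis, at B3LYP-D3(BJ)/def2-SVP. At the carbon end, C5-C6 at the transition state of the phenyl member, 2.36 Å, is longer than that bond at the transition state of the ethyl member, 2.32 Å. Turning to the oxygen end, O9-C1 at the transition state of the ethyl member, 2.22 Å, is shorter than that bond at the transition state of the phenyl member, 2.28 Å. How far has each forming bond come inside one member? At the transition state of the phenyl member, C5-C6 and O9-C1 are about equally far along, and at the transition state of the ethyl member, C5-C6 and O9-C1 are about equally far along. Set side by side, the two members are about the same in the mean share of their change in bond order that the two forming bonds have made and the synchronicity, all at the transition state. On position along the path, the transition state is early in both members. Both members close the fused ring, and the reaction energy in electronic energy between the separate, relaxed molecules of the two sides at ωB97M-V/def2-TZVP//B3LYP-D3(BJ)/def2-SVP in the gas phase for the phenyl member, -63.1 kcal/mol, is lower than that for the ethyl member, -58.9 kcal/mol.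

And the barrier beside the O9-C1 distance at the transition state?

In this pair the lower barrier in electronic energy above the separated molecules at ωB97M-V/def2-TZVP//B3LYP-D3(BJ)/def2-SVP in the gas phase goes with the longer O9-C1 distance at the transition state.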